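Let us put the step on the board: `C[Si](C)(C)O[C-:1]([CH:2]=[CH2:3])[N+:4]#[C:6]C>>C[Si](C)(C)O[C:1]1=[CH:2][CH2:3][C:6](C)=[N:4]1`. We begin with the bonds. C6-C3 forms, and it is the one new bond; nothing drawn breaks. C3 is the terminal carbon of the vinyl group, and C6 is the carbon that carries the methyl group. C1-C2 rises to a double bond, C2-C3 drops to a single bond, and N4-C6 drops from a triple to a double bond. The silyl ether oxygen stays on C1 throughout. The reactant is drawn with a negative charge on C1 and a positive charge on N4, and the product is drawn with no charges at all. The product holds a five-membered ring.

The step drawn here, read from left to right, is a 1,5-electrocyclisation of a C-vinyl nitrile ylide.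

So we have three questions for the board. How high is the saddle point on the way to that ring? Does the number move when we change the kind of energy we quote? And from which point on the path do we start the count?

For everything that comes, the level is ωB97M-V/def2-TZVP//B3LYP-D3(BJ)/def2-SVP in the gas phase and the energies are given in electronic energy, unless something else is named; a barrier is counted from the reactant at its lowest located minimum.

We start with the bare electronic energy, where the step has an 8.6 kcal/mol barrier in electronic energy above the reactant at its lowest located minimum at ωB97M-V/def2-TZVP//B3LYP-D3(BJ)/def2-SVP in the gas phase. Turning to zero-point energy, we write down an 8.2 kcal/mol barrier in electronic energy with zero-point energy above the reactant at its lowest located minimum at ωB97M-V/def2-TZVP//B3LYP-D3(BJ)/def2-SVP in the gas phase. For enthalpy, the board shows a 7.6 kcal/mol barrier in enthalpy above the reactant at its lowest located minimum at ωB97M-V/def2-TZVP//B3LYP-D3(BJ)/def2-SVP in the gas phase.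

Next comes the quantity that enters the rate of a step: the gap between the saddle point and the reactant once thermal motion is counted in. The harmonic treatment gives a 9.0 kcal/mol barrier in free energy (harmonic, 1 atm) above the reactant at its lowest located minimum at ωB97M-V/def2-TZVP//B3LYP-D3(BJ)/def2-SVP in the gas phase. With the low modes treated after Grimme, we note an 8.9 kcal/mol barrier in free energy (low modes after Grimme, 1 atm) above the reactant at its lowest located minimum at ωB97M-V/def2-TZVP//B3LYP-D3(BJ)/def2-SVP in the gas phase. Changing the standard state, we find a 9.0 kcal/mol barrier in free energy (harmonic, 1 M) above the reactant at its lowest located minimum at ωB97M-V/def2-TZVP//B3LYP-D3(BJ)/def2-SVP in the gas phase. The Grimme treatment at that standard state gives an 8.9 kcal/mol barrier in free energy (low modes after Grimme, 1 M) above the reactant at its lowest located minimum at ωB97M-V/def2-TZVP//B3LYP-D3(BJ)/def2-SVP in the gas phase.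

Now the zero of the count. One molecule reacts here, so there are no separated partners to weigh. The path has a minimum at its reactant end, and that minimum is a starting point of its own. Counted from it, the step has a 7.5 kcal/mol barrier in electronic energy above the minimum at the reactant end of the path at ωB97M-V/def2-TZVP//B3LYP-D3(BJ)/def2-SVP in the gas phase.

Where does the step lead? The step shows a reaction energy of -48.2 kcal/mol in electronic energy between the minima at the two ends of the path at B3LYP-D3(BJ)/def2-SVP in the gas phase. The step has a reaction energy of -55.6 kcal/mol in electronic energy between the minima at the two ends of the path at ωB97M-V/def2-TZVP//B3LYP-D3(BJ)/def2-SVP in the gas phase.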